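`Br[C:2]#[N+:1][O-:8].FC(F)(F)[CH:7]=[O:5]`

Two bonds have to be made, C2-O5 and O8-C7, in the reaction `Br[C:2]#[N+:1][O-:8].FC(F)(F)[CH:7]=[O:5]>>FC(F)(F)[C@H:7]1[O:8][N:1]=[C:2](Br)[O:5]1`. No bond is drawn as broken outright: C2-N1 is drawn as a triple bond in the reactant and as a double bond in the product, O5-C7 drops to a single bond, and O8-N1 is drawn as a single bond on both sides. The step drawn here, read from left to right, is a 1,3-dipolar cycloaddition of a nitrile oxide to a carbonyl group.

The molecule on the left, `[O-:8][N+:1]#[C:2]Br`, is bromonitrile oxide. Its heavy atoms form an unbranched chain of bromine, C2, N1 and O8. C2 carries the bromine, N1 bears a formal positive charge, and O8, the terminal oxygen, bears a formal negative charge. The partner, `[O:5]=[CH:7]C(F)(F)F`, is trifluoroacetaldehyde. Its carbonyl carbon C7 carries one hydrogen and the trifluoromethyl group, and its carbonyl oxygen is O5.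

The three atoms C2, N1 and O8 come from the nitrile oxide, and the two atoms C7 and O5 come from the carbonyl group. The pairing as drawn joins the carbon end of the nitrile oxide to the carbonyl oxygen, and its oxygen end to the carbonyl carbon. At the saddle point, the reacting atoms form a ring of five atoms.

The product, `FC(F)(F)[C@H:7]1[O:8][N:1]=[C:2](Br)[O:5]1`, is new in its five-membered ring, closed by C2-O5 and O8-C7, and it carries no formal charges. C7 now bears two oxygens, O5 and O8, beside its hydrogen and the trifluoromethyl group, and it is drawn with a defined configuration. C2 keeps its bromine and now bears O5 as well.

Both barriers count from the separated molecules, at B3LYP-D3(BJ)/def2-SVP, with geometries and harmonic frequencies of that level, as ideal gases at 298.15 K and 1 atm each; in this class two molecules meet at the saddle point. A Gibbs free energy of activation adds to the electronic barrier the changes in zero-point energy, thermal enthalpy and, times minus the temperature, entropy. This reaction's barrier: 4.6 kcal/mol in electronic energy, 18.2 kcal/mol in free energy; the correction is +13.6 kcal/mol. The entropy term alone comes to +13.6 kcal/mol: at the saddle point two molecules move as one unit, and free motion has turned into vibration. 47 reactions counted for the class: a median correction of +13.7 kcal/mol, four in five between +12.7 kcal/mol and +14.8 kcal/mol; here it lies inside that range. What to try on a further reaction of the class: add 13.7 kcal/mol, allow a margin of 1.1 kcal/mol; at least four cases in five stayed inside that. Here: 18.3 kcal/mol by the sum, 18.2 kcal/mol by the calculation: 0.1 kcal/mol apart, inside the margin.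

How often such an estimate holds was counted on some computed cases of the class; for further cases it may hold less often.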